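The bond to be made in `C[C:4]([C-:8](C#N)[N+:7](c1cccc(Cl)c1)=[CH2:5])=[O:9]>>C[C:4]1=[C:8](C#N)[N:7](c2cccc(Cl)c2)[CH2:5][O:9]1` is C5-O9, and no bond has to be broken outright. C5 is the methylene end on N7, and O9 is the acyl oxygen on C4. C8 carries N7, C4 and the cyano group. As drawn, N7 bears the formal plus charge and C8 the formal minus charge. C4-O9 drops to a single bond, C8-C4 rises to a double bond, and N7-C5 drops to a single bond. The product carries a five-membered ring of O9, C4, C8, N7 and C5.

The step drawn here, read from left to right, is a ring closure of an acyl azomethine ylide to a 4-oxazoline.

How high is the barrier to closing C5-O9, and what reaction energy goes with it? The saddle point and the minima on both sides were optimised at B3LYP-D3(BJ)/def2-SVP. For the energies, the level is B3LYP-D3(BJ)/def2-SVP in the gas phase, the energies are given in electronic energy and a barrier is counted from the reactant at its lowest located minimum, unless something else is named. The calculation finds a barrier that comes to 5.8 kcal/mol above the reactant at its lowest located minimum, in electronic energy at B3LYP-D3(BJ)/def2-SVP in the gas phase. The step ends with a reaction energy of -9.4 kcal/mol between the reactant and the product, each at its lowest located minimum, in electronic energy at B3LYP-D3(BJ)/def2-SVP in the gas phase.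

How far do these numbers differ at other levels on the same structures? The first single point, M06-2X/6-31G(d), returns a barrier that comes to 6.3 kcal/mol above the reactant at its lowest located minimum, in electronic energy at M06-2X/6-31G(d)//B3LYP-D3(BJ)/def2-SVP in the gas phase. For the whole step it has a reaction energy of -14.6 kcal/mol between the reactant and the product, each at its lowest located minimum, in electronic energy at M06-2X/6-31G(d)//B3LYP-D3(BJ)/def2-SVP in the gas phase. Set against B3LYP-D3(BJ)/def2-SVP, M06-2X/6-31G(d)//B3LYP-D3(BJ)/def2-SVP moves the barrier, counted from the reactant at its lowest located minimum, by 0.5 kcal/mol: the two values count as about the same; both barriers are in electronic energy in the gas phase.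

What does PBE0-D3(BJ)/def2-SVP make of this saddle point? Its answer is a barrier that comes to 4.6 kcal/mol above the reactant at its lowest located minimum, in electronic energy at PBE0-D3(BJ)/def2-SVP//B3LYP-D3(BJ)/def2-SVP in the gas phase. Between the two ends of the step stands a reaction energy of -14.2 kcal/mol between the reactant and the product, each at its lowest located minimum, in electronic energy at PBE0-D3(BJ)/def2-SVP//B3LYP-D3(BJ)/def2-SVP in the gas phase. Set against B3LYP-D3(BJ)/def2-SVP, PBE0-D3(BJ)/def2-SVP//B3LYP-D3(BJ)/def2-SVP lowers the barrier, counted from the reactant at its lowest located minimum, by 1.2 kcal/mol; both barriers are in electronic energy in the gas phase.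

And with the basis set changed to def2-TZVP, at PBE0-D3(BJ)/def2-TZVP? The saddle point then stands at a barrier that comes to 4.3 kcal/mol above the reactant at its lowest located minimum, in electronic energy at PBE0-D3(BJ)/def2-TZVP//B3LYP-D3(BJ)/def2-SVP in the gas phase. The ring closure comes out with a reaction energy of -13.3 kcal/mol between the reactant and the product, each at its lowest located minimum, in electronic energy at PBE0-D3(BJ)/def2-TZVP//B3LYP-D3(BJ)/def2-SVP in the gas phase. Set against B3LYP-D3(BJ)/def2-SVP, PBE0-D3(BJ)/def2-TZVP//B3LYP-D3(BJ)/def2-SVP lowers the barrier, counted from the reactant at its lowest located minimum, by 1.5 kcal/mol; both barriers are in electronic energy in the gas phase.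

Which numbers belong to ωB97X-D/def2-SVP? This single point gives a barrier that comes to 5.5 kcal/mol above the reactant at its lowest located minimum, in electronic energy at ωB97X-D/def2-SVP//B3LYP-D3(BJ)/def2-SVP in the gas phase. Beside it stands a reaction energy of -14.1 kcal/mol between the reactant and the product, each at its lowest located minimum, in electronic energy at ωB97X-D/def2-SVP//B3LYP-D3(BJ)/def2-SVP in the gas phase. Set against B3LYP-D3(BJ)/def2-SVP, ωB97X-D/def2-SVP//B3LYP-D3(BJ)/def2-SVP moves the barrier, counted from the reactant at its lowest located minimum, by 0.3 kcal/mol: the two values count as about the same; both barriers are in electronic energy in the gas phase.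

That leaves ωB97X-D/def2-TZVP. Here the saddle point carries a barrier that comes to 5.5 kcal/mol above the reactant at its lowest located minimum, in electronic energy at ωB97X-D/def2-TZVP//B3LYP-D3(BJ)/def2-SVP in the gas phase. The product comes with a reaction energy of -12.7 kcal/mol between the reactant and the product, each at its lowest located minimum, in electronic energy at ωB97X-D/def2-TZVP//B3LYP-D3(BJ)/def2-SVP in the gas phase. Set against B3LYP-D3(BJ)/def2-SVP, ωB97X-D/def2-TZVP//B3LYP-D3(BJ)/def2-SVP moves the barrier, counted from the reactant at its lowest located minimum, by 0.3 kcal/mol: the two values count as about the same; both barriers are in electronic energy in the gas phase.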